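`CC[C:2](C)=[N+:1]=[N-:3].CS[C:6]#[CH:4]`

C2-C4 and N3-C6 are the two bonds that form on one path; C2-C6 and N3-C4 are the two that form on its rival. On either path C2-N1 drops to a single bond and C4-C6 passes from triple to double. The starting structures are `CC[C:2](C)=[N+:1]=[N-:3]`, in which C2 bears the ethyl and methyl groups and N1 stands between C2 and N3, and `CS[C:6]#[CH:4]`, in which C6 bears the methylthio group and C4 bears hydrogen. Only the pairing of the four atoms C2, N3, C4 and C6 differs between the two paths. C6 is the substituted carbon of the alkyne, and each path takes its name from the atom that C6 binds: N3 on the substituted carbon at nitrogen path, `CC[C:2](C)=[N+:1]=[N-:3].CS[C:6]#[CH:4]>>CC[C@:2]1(C)[N:1]=[N:3][C:6](SC)=[CH:4]1`, and C2 on the substituted carbon at carbon path, `CC[C:2](C)=[N+:1]=[N-:3].CS[C:6]#[CH:4]>>CC[C@@:2]1(C)[N:1]=[N:3][CH:4]=[C:6]1SC`. The products are `CC[C@@:2]1(C)[CH:4]=[C:6](SC)[N:3]=[N:1]1` and `CC[C@@:2]1(C)[N:1]=[N:3][CH:4]=[C:6]1SC`, each with a five-membered ring of C2, N1, N3, C4 and C6.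

Three matters are open. How high is the barrier on each path? How evenly do the two new bonds of each path grow at the transition state? How do the two products compare in energy?

On each path the reacting atoms form a ring of five atoms at the transition state. For the electron distribution in that ring, bond orders are Wiberg bond orders in the IAO basis and charges are IAO charges, at B3LYP-D3(BJ)/def2-SVP. The two alkyne carbons are the atoms to watch, and the calculation finds a charge of -0.28 e on C4 at the transition state of the substituted carbon at nitrogen path beside a charge of -0.25 e on C6. The same two atoms carry a charge of -0.27 e on C4 at the transition state of the substituted carbon at carbon path and a charge of -0.24 e on C6.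

The heights of the two saddle points come next, and barriers are counted from the separated molecules; unless something else is named they are given in electronic energy, in the gas phase, at ωB97M-V/def2-TZVP//B3LYP-D3(BJ)/def2-SVP. In the calculation, the barrier in electronic energy above the separated molecules at ωB97M-V/def2-TZVP//B3LYP-D3(BJ)/def2-SVP in the gas phase on the substituted carbon at nitrogen path, 8.9 kcal/mol, and that on the substituted carbon at carbon path, 9.2 kcal/mol, are about the same. Stated as a gap, the barrier in electronic energy above the separated molecules at ωB97M-V/def2-TZVP//B3LYP-D3(BJ)/def2-SVP in the gas phase of the substituted carbon at carbon path and that of the substituted carbon at nitrogen path lie 0.3 kcal/mol apart, which counts as about the same. Held against each other, the substituted carbon at nitrogen path and the substituted carbon at carbon path lie too close to name a winner.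

What sets the two transition states apart? The evenness of bond formation is the next thing to compare, and the synchronicity at the transition state of the substituted carbon at carbon path, 0.95, is larger than that at the transition state of the substituted carbon at nitrogen path, 0.74. Looking at the two new bonds of the substituted carbon at carbon path, C2-C6 and N3-C4 are about equally far along at the transition state of the substituted carbon at carbon path. As for the place of each saddle point along its path, the transition state is early in both paths. Set side by side, the two paths are about the same in the mean share of their change in bond order that the two forming bonds have made, the charge on C2 and the charge on N3, all at the transition state.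

The two products remain to be compared. The reaction energy in electronic energy between the separate, relaxed molecules of the two sides at ωB97M-V/def2-TZVP//B3LYP-D3(BJ)/def2-SVP in the gas phase on the substituted carbon at nitrogen path, -60.4 kcal/mol, is higher than that on the substituted carbon at carbon path, -64.3 kcal/mol. A second pair of barriers comes from the method of the geometries, and the barrier in electronic energy above the separated molecules at B3LYP-D3(BJ)/def2-SVP in the gas phase on the substituted carbon at nitrogen path, 5.8 kcal/mol, and that on the substituted carbon at carbon path, 5.7 kcal/mol, are about the same.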